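`CO[C@@H:5]1[C:2](=O)[CH:7]=[C:4]1O[Si](C)(C)C>>CO/[CH:5]=[C:4](/O[Si](C)(C)C)[CH:7]=[C:2]=O`

`COC[C:4]1=[CH:7][C:2](=O)[C@H:5]1OC>>COC/[C:4]([CH:7]=[C:2]=O)=[CH:5]/OC`

The two reactions shown share their class: either one, taken from left to right as drawn, is an electrocyclic ring opening of a cyclobutenone to a vinylketene.

The single change between the two structures is the group on C4: a trimethylsiloxy group in the trimethylsiloxy member, bound to C4 through oxygen, and a methoxymethyl group in the methoxymethyl member, bound to C4 through its methylene carbon. On the left-hand side of each reaction stands a four-membered carbon ring of C2, C7, C4 and C5, with C2 as the ring carbonyl carbon, C7-C4 as the ring double bond, and a methoxy group and a hydrogen on C5. On the right-hand side stands an open chain in which C5, C4, C7 and C2 lie in a row, ending in the ketene unit at C2. In both members C2-C5 breaks. C4-C5 rises to a double bond, C7-C4 drops to a single bond, and C2-C7 rises to a double bond, which gives C2 two double bonds, one to C7 and one to oxygen. The changed group stands on C4 on both sides, an atom whose bonds change, and next to C5, which is one end of the bond that breaks.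

The four numbers rest on the structures optimised at B3LYP-D3(BJ)/def2-SVP, on which the harmonic frequencies are computed at the same level; only the kind of energy changes; level and medium stay B3LYP-D3(BJ)/def2-SVP and the gas phase; which member has the lower, that is the more negative, reaction energy is said only for differences above 1.0 kcal/mol; one definition serves both members: right-hand side less left-hand side, taken between the reactant and the product, each at its lowest located minimum; free energy is meant at 298.15 K, with each molecule as an ideal gas at 1 atm. In electronic energy the reaction energy of the trimethylsiloxy member is 3.7 kcal/mol and that of the methoxymethyl member -9.3 kcal/mol; the two differ by 13.0 kcal/mol, with the methoxymethyl member the lower. The trimethylsiloxy member has a reaction energy of 0.6 kcal/mol in free energy, the methoxymethyl member one of -11.4 kcal/mol; the methoxymethyl member's reaction energy is the lower of the two, by 12.0 kcal/mol. The difference, the methoxymethyl member's reaction energy less the trimethylsiloxy member's, is itself a reaction energy: that of a formal exchange, the methoxymethyl member's reaction run forwards and the trimethylsiloxy member's run backwards. The shifts from electronic energy to free energy are -3.1 kcal/mol (the trimethylsiloxy member) and -2.1 kcal/mol (the methoxymethyl member): the difference goes from -13.0 kcal/mol to -12.0 kcal/mol, a change of 1.0 kcal/mol. Within the class (275 counted pairs from 256 reactions), this change of the kind of energy shifts a reaction energy by 2.0 kcal/mol and the difference within a pair by 0.5 kcal/mol, median sizes; in eight pairs out of ten the difference changes by at most 1.0 kcal/mol; ranking is possible in electronic energy for 198 pairs: in free energy the ranking comes out the same in 188, opposite in none, too close to call in 10; that count includes this pair. If a further pair from the class is to be judged, the difference in free energy can be put equal to the one in electronic energy, a rule that is off by 1.0 kcal/mol or less eight times out of ten; the lower member stays the lower in 188 of 198 pairs that can be ranked; the 0.5 kcal/mol of a difference compares with 2.0 kcal/mol for a reaction energy on its own: at least double; the 1.0 kcal/mol reflects how the differences scatter, not how accurate the harmonic treatment is. This pair's own difference changes by 1.0 kcal/mol between the two settings, within the rule's 1.0 kcal/mol; in electronic energy as in free energy, the lower reaction energy belongs to the methoxymethyl member.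

How often such an estimate holds was counted on some computed cases of the class; for further cases it may hold less often.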